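In `[CH:3]#[N+:1][O-:6].COc1ccc(C[C:4]#[CH:5])cc1>>COc1ccc(C[c:4]2[o:6][n:1][cH:3][cH:5]2)cc1`, the reacting carbons C3 and C5 each bear one hydrogen, and C4 bears a methylene group that links it to a benzene ring. That ring carries a methoxy group para to the methylene group. The step drawn here, read from left to right, is a 1,3-dipolar cycloaddition of a nitrile oxide to an alkyne.

The nitrile oxide `[CH:3]#[N+:1][O-:6]` is formonitrile oxide, a chain of three heavy atoms: C3 is joined to N1 by a triple bond, and N1 is joined to O6 by a single bond. As drawn, N1 carries a formal positive charge and O6 a formal negative charge. N1 bears no hydrogen and no other group, and O6 is bonded to N1 alone. The alkyne `[CH:5]#[C:4]Cc1ccc(OC)cc1` is a terminal alkyne: C5 is its end carbon, joined by a triple bond to C4. The methylene group on C4 stands between the triple bond and the benzene ring, and neither the ring nor its methoxy group holds a reacting atom.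

Two bonds form. C3-C5 joins the carbon end of the nitrile oxide to the terminal alkyne carbon, and O6-C4 joins its oxygen end to the alkyne carbon that bears the methylene group. C3-N1 drops from a triple to a double bond, and C5-C4 drops from a triple to a double bond. At the saddle point the reacting atoms form a ring of five atoms.

The product `COc1ccc(C[c:4]2[cH:5][cH:3][n:1][o:6]2)cc1` is an isoxazole, a five-membered ring closed by the two new bonds. In it C3 and C5 each keep their hydrogen, C4 bears O6 as well as the methylene group, and N1 and O6 stand in the ring as neutral atoms.

Both barriers are electronic energies in the gas phase, counted from the separated molecules, on geometries from B3LYP-D3(BJ)/def2-SVP. The barrier of this step: 11.1 kcal/mol at B3LYP-D3(BJ)/def2-SVP; 12.7 kcal/mol at B3LYP-D3(BJ)/def2-TZVP; the move, +1.6 kcal/mol. The class's own record, 117 steps computed alike: a median move of +2.8 kcal/mol, eight of ten from +2.1 kcal/mol to +3.7 kcal/mol: this step lies under the lower end of that span. For a next step of this class computed alike: add the class's median to the barrier at B3LYP-D3(BJ)/def2-SVP and allow for 0.9 kcal/mol: in eight of ten or more of these steps the sum lay that near the barrier at B3LYP-D3(BJ)/def2-TZVP. This step's own sum, 13.9 kcal/mol, misses its barrier at B3LYP-D3(BJ)/def2-TZVP by 1.2 kcal/mol: more than the allowance; with nothing added the two barriers lie 1.6 kcal/mol apart; this step is itself among the 117 steps counted.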